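Bonds form and break at a single ring carbon in this step: `[Rh+2:3]<-1<-2<-3<-4([O:1]C(C(C)(C)C)=[O:5])(<-[c-]5([c]1([c]4([c]2([c]53C)C)C)C)C)<-[n:2]1cc(C(NC(C)C)=O)nc(c1-c1[cH:6]cc(cc1)C)-c1ccc(C)cc1>>[Rh+2:3]<-1<-2<-3<-4<-5([c:6]6c(-c7[n:2]1cc(nc7-c1ccc(cc1)C)C(NC(C)C)=O)ccc(C)c6)(<-[c]1([c]5(C)[c]2(C)[c]3(C)[c-]41C)C)<-[O:1]=C(C(C)(C)C)[OH:5]`. By the drawing, Rh3-C6 and H6-O5 form, and C6-H6 breaks. What happens here is a metalation of an aromatic carbon by rhodium, with the proton passed to a bound carboxylate. The metal sits on a pyrazine ring through N2, and that ring carries an isopropyl amide on one side and a pair of methylphenyl groups on adjacent carbons on the other. C6 is an ortho carbon of the methylphenyl group next to N2, and it bears H6 at the outset. OrbMol v2 (a neural network potential) provided both geometries and energies. The second methylphenyl group stays a spectator throughout the drawing, as do the amide, the tert-butyl group and the ring methyl groups.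

In the starting complex Rh3 carries pentamethylcyclopentadienyl and pivalate. In the drawing O1 is the atom on the metal and O5 is the carbonyl oxygen. How far does the drawing tell us C6 stands from the metal? At the start C6 is within reach of Rh3, a contact that is not drawn. Which arrangement of the carboxylate opens the count? The start is the form with one arm of the carboxylate free, and the cost of reaching it from the chelate is not counted. What charge does the whole carry? The system is a cation with one charge, taken without a counterion.

The geometry follows the atoms in transit. C6-H6 goes from 1.10 Å in the starting form to 1.36 Å at the top of the barrier. H6-O5 runs from 1.30 Å at the top of the barrier to 0.98 Å in the final form. The angle C6-H6-O5 is 163° at the top of the barrier. At the top of the barrier Rh3-C6 measures 2.21 Å; it is 2.59 Å in the starting form and 2.05 Å in the final form. At the top of the barrier the angle O1-Rh3-C6 comes to 101°. The angle N2-Rh3-C6 is 77° at the top of the barrier and 78° in the final form. Among the atoms that stay on the metal, Rh3-N2 is 2.09 Å in the starting form, 2.08 Å at the top of the barrier and 2.08 Å in the final form, and Rh3-O1 is 2.05 Å in the starting form, 2.10 Å at the top of the barrier and 2.18 Å in the final form. In the final form C6 and N2 sit together on Rh3 in a chelate ring, and pivalic acid remains on the metal through O1, with the former H6 on O5.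

Turning to the energies, one further treatment applies to all three points. OrbMol v2 aims to copy ωB97M-V/def2-TZVPD; a small network taught at this level on like steps corrected the electronic energies. The figures that follow carry that correction. The scale is gas-phase electronic energy, from the starting minimum. The forward step asks for a climb of 8.3 kcal/mol to the saddle point. One starting conformer underlies the barrier. Counted from the start, the final form is 5.0 kcal/mol lower. The final form faces a barrier that comes to 13.3 kcal/mol for the way back. Electronic energies contain no zero-point energy, and a hydrogen moves in this step. Only this one step of the cycle was calculated.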